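`CC(C)(C)/[C:7](=[CH:4]/[CH:8]=[N:3]/C)[O:9][C:6](C)=O`

Notes to self on this acyl step. C7 carries a tert-butyl group and the oxygen O9, and O9 carries C6, the carbonyl carbon of an acetyl group. Going the other way from C7, the chain runs through C4 and C8 to the imine nitrogen N3, which bears a methyl group. The reaction as drawn: `CC(C)(C)/[C:7](=[CH:4]/[CH:8]=[N:3]/C)[O:9][C:6](C)=O>>CC(C)(C)[C:7](/[CH:4]=[CH:8]\[N:3](C)[C:6](C)=O)=[O:9]`.

The step drawn here, read from left to right, is a 1,5-shift of an acyl group from oxygen to nitrogen.

Reading the two sides: N3-C6 forms and O9-C6 breaks. C7-O9 rises to a double bond, C8-C4 rises to a double bond, N3-C8 drops to a single bond, and C4-C7 drops to a single bond. In the product N3 carries the methyl group and the acetyl group, while C7 carries the tert-butyl group and O9 as a carbonyl oxygen.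

How high should the climb be? The forecaster judged N3 a moderate nucleophile and the ester carbonyl a moderate electrophile. The forecaster reasoned that the gas phase would give the shift no solvent assistance. For the energy of the whole step, the forecaster reasoned that a conjugated ketone and an amide should be clearly favourable against an enol ester and an imine.

Time for energies. Energies are given in electronic energy at ωB97M-V/def2-TZVP//B3LYP-D3(BJ)/def2-SVP in the gas phase, unless something else is named, and a barrier is counted from the reactant at its lowest located minimum. The saddle point comes with a barrier of 9.5 kcal/mol in electronic energy above the reactant at its lowest located minimum at ωB97M-V/def2-TZVP//B3LYP-D3(BJ)/def2-SVP in the gas phase. The blind forecast of 25.0 kcal/mol for the barrier in electronic energy above the reactant at its lowest located minimum at ωB97M-V/def2-TZVP//B3LYP-D3(BJ)/def2-SVP in the gas phase came out 15.5 kcal/mol too high.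

Now the kinds of energy, one rung at a time. Adding vibrational zero-point terms gives a barrier of 9.6 kcal/mol in electronic energy with zero-point energy above the reactant at its lowest located minimum at ωB97M-V/def2-TZVP//B3LYP-D3(BJ)/def2-SVP in the gas phase. The next rung holds a barrier of 8.8 kcal/mol in enthalpy above the reactant at its lowest located minimum at ωB97M-V/def2-TZVP//B3LYP-D3(BJ)/def2-SVP in the gas phase. The free energy of activation is the free energy of the saddle point minus that of the reactant, with thermal and entropic terms included. The calculation gives a barrier of 10.8 kcal/mol in free energy (harmonic, 1 atm) above the reactant at its lowest located minimum at ωB97M-V/def2-TZVP//B3LYP-D3(BJ)/def2-SVP in the gas phase. Treating the soft vibrations differently leads to a barrier of 10.6 kcal/mol in free energy (low modes after Grimme, 1 atm) above the reactant at its lowest located minimum at ωB97M-V/def2-TZVP//B3LYP-D3(BJ)/def2-SVP in the gas phase. Changing the standard state brings a barrier of 10.8 kcal/mol in free energy (harmonic, 1 M) above the reactant at its lowest located minimum at ωB97M-V/def2-TZVP//B3LYP-D3(BJ)/def2-SVP in the gas phase and a barrier of 10.6 kcal/mol in free energy (low modes after Grimme, 1 M) above the reactant at its lowest located minimum at ωB97M-V/def2-TZVP//B3LYP-D3(BJ)/def2-SVP in the gas phase.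

On to the methods. The barrier in electronic energy above the reactant at its lowest located minimum in the gas phase, always with the saddle point and the minima on both sides as optimised at B3LYP-D3(BJ)/def2-SVP, comes to 7.4 kcal/mol at B3LYP-D3(BJ)/def2-SVP, 8.5 kcal/mol at B3LYP-D3(BJ)/def2-TZVP, 5.7 kcal/mol at PBE0-D3(BJ)/def2-SVP, 8.7 kcal/mol at ωB97X-D/6-311+G(d,p) and 9.5 kcal/mol at ωB97M-V/def2-TZVP. Two of these are worth noting as shifts. Going from B3LYP-D3(BJ)/def2-SVP to PBE0-D3(BJ)/def2-SVP//B3LYP-D3(BJ)/def2-SVP, in electronic energy in the gas phase, lowers the barrier, counted from the reactant at its lowest located minimum, by 1.7 kcal/mol. Going from B3LYP-D3(BJ)/def2-SVP to ωB97X-D/6-311+G(d,p)//B3LYP-D3(BJ)/def2-SVP, in electronic energy in the gas phase, raises the barrier, counted from the reactant at its lowest located minimum, by 1.3 kcal/mol.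

Continuum solvent comes next, one medium at a time. Going from the gas phase to a conductor-like polarizable continuum model of toluene at B3LYP-D3(BJ)/def2-SVP, in electronic energy, lowers the barrier, counted from the reactant at its lowest located minimum, by 1.1 kcal/mol, and going from the gas phase to the SMD (solvation model based on density) continuum model of toluene at B3LYP-D3(BJ)/def2-SVP, in electronic energy, lowers the barrier, counted from the reactant at its lowest located minimum, by 1.3 kcal/mol. Then the second medium: going from the gas phase to a conductor-like polarizable continuum model of acetonitrile at B3LYP-D3(BJ)/def2-SVP, in electronic energy, lowers the barrier, counted from the reactant at its lowest located minimum, by 2.2 kcal/mol, and going from the gas phase to the SMD (solvation model based on density) continuum model of acetonitrile at B3LYP-D3(BJ)/def2-SVP, in electronic energy, lowers the barrier, counted from the reactant at its lowest located minimum, by 2.2 kcal/mol.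

Where does the step lead? The path ends with a reaction energy in electronic energy between the minima at the two ends of the path at ωB97M-V/def2-TZVP//B3LYP-D3(BJ)/def2-SVP in the gas phase that comes to -6.5 kcal/mol. The path also has a reaction energy in electronic energy between the minima at the two ends of the path at B3LYP-D3(BJ)/def2-SVP in the gas phase that comes to -7.0 kcal/mol. The separated molecules show a reaction energy in electronic energy between the separate, relaxed molecules of the two sides at ωB97M-V/def2-TZVP//B3LYP-D3(BJ)/def2-SVP in the gas phase that comes to -9.2 kcal/mol. The blind forecast of -13.0 kcal/mol for the reaction energy in electronic energy between the separate, relaxed molecules of the two sides at ωB97M-V/def2-TZVP//B3LYP-D3(BJ)/def2-SVP in the gas phase came out 3.8 kcal/mol too low.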